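`[CH3:4][OH:9].C[C:6](C)=[N:7]c1ccc(Br)cc1`

What sits on the reacting atoms can be read off the drawing. Methanol, `[CH3:4][OH:9]`, carries H4 on C4 and H9 on O9. The other molecule has two methyl groups on C6 and an aryl ring on N7. H4 moves from C4 to C6 and H9 moves from O9 to N7, which leaves formaldehyde and a secondary amine. For the 4-bromophenyl member the whole change is `[CH3:4][OH:9].C[C:6](C)=[N:7]c1ccc(Br)cc1>>[CH2:4]=[O:9].C[CH:6](C)[NH:7]c1ccc(Br)cc1`. Two bonds form, H4-C6 and H9-N7, and two break, H4-C4 and O9-H9. C4-O9 rises to a double bond and C6-N7 drops to a single bond.

One thing differs between the two reactions: the group on N7. This group stands directly on a reacting atom, the atom that receives H9 and is one end of the C6-N7 bond. In the 4-bromophenyl ring, the carbon opposite N7 carries bromine. In the pentafluorophenyl ring, every ring carbon apart from the one joined to N7 carries fluorine.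

What should such a change do? The forecaster reasoned that five fluorine atoms would pull density out of the ring and make C6 a better acceptor for H4. It thought that N7 would take H9 less willingly in the pentafluorophenyl member. The forecaster judged that this loss would weigh less than the gain at C6. The forecaster expected the pentafluorophenyl member to have the lower barrier and guessed how wide the gap would be.

Now the energies. The level is ωB97M-V/def2-TZVP//B3LYP-D3(BJ)/def2-SVP in the gas phase and the energies are given in electronic energy, unless something else is named; a barrier is counted from the separated molecules. The blind forecast that the pentafluorophenyl member would have the lower barrier does not hold: the barrier in electronic energy above the separated molecules at ωB97M-V/def2-TZVP//B3LYP-D3(BJ)/def2-SVP in the gas phase for the pentafluorophenyl member, 34.8 kcal/mol, is higher than that for the 4-bromophenyl member, 30.7 kcal/mol. How wide is the gap? The barrier in electronic energy above the separated molecules at ωB97M-V/def2-TZVP//B3LYP-D3(BJ)/def2-SVP in the gas phase of the 4-bromophenyl member lies 4.1 kcal/mol below that of the pentafluorophenyl member. The blind forecast of 4.0 kcal/mol for the gap by which the pentafluorophenyl member would lie below the other, both barriers taken in electronic energy above the separated molecules at ωB97M-V/def2-TZVP//B3LYP-D3(BJ)/def2-SVP in the gas phase, came out 8.1 kcal/mol too large.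

What has to be known next is what each transition state looks like, bond by bond. One convention comes before any comparison: by bond order is meant the Wiberg bond order in the IAO basis, by charge the IAO charge, at B3LYP-D3(BJ)/def2-SVP. The group stands on N7. The bond to ask about now is H9-N7, the one that N7 makes to the incoming hydrogen. H9-N7 at the transition state of the pentafluorophenyl member, 1.15 Å, is longer than that bond at the transition state of the 4-bromophenyl member, 1.10 Å. The partner in the transfer of H9 is O9-H9, the bond that must break. O9-H9 at the transition state of the pentafluorophenyl member, 1.36 Å, is shorter than that bond at the transition state of the 4-bromophenyl member, 1.46 Å.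

And H4, in transit between C4 and C6? On the C6 side the calculation has H4-C6 at 1.52 Å at the transition state of the 4-bromophenyl member and H4-C6 at 1.49 Å at the transition state of the pentafluorophenyl member. The two members are about the same in the H4-C4 distance, the charge on H4, the charge on C4, the charge on H9, the charge on C6 and the charge on N7, all at the transition state.

How far has each bond come within its own member? O9-H9 and H9-N7 are about equally far along at the transition state of the 4-bromophenyl member, and H9-N7 is further along than H4-C6 at the transition state of the 4-bromophenyl member. O9-H9 and H9-N7 are about equally far along at the transition state of the pentafluorophenyl member, and H9-N7 is further along than H4-C6 at the transition state of the pentafluorophenyl member. Where on the path do the two saddle points stand? The transition state is central in both members.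

Does the charge on O9 differ between the two? The charge on O9 at the transition state of the 4-bromophenyl member, -0.54 e, is more negative than that at the transition state of the pentafluorophenyl member, -0.51 e. And where does the step end? The reaction energy in electronic energy between the separate, relaxed molecules of the two sides at ωB97M-V/def2-TZVP//B3LYP-D3(BJ)/def2-SVP in the gas phase for the pentafluorophenyl member, 0.6 kcal/mol, and that for the 4-bromophenyl member, 0.1 kcal/mol, are about the same.

One more pair of barriers remains to be seen. The barrier in electronic energy above the separated molecules at B3LYP-D3(BJ)/def2-SVP in the gas phase for the 4-bromophenyl member, 19.0 kcal/mol, is lower than that for the pentafluorophenyl member, 23.5 kcal/mol.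

Does the O9-H9 distance go along with the barrier in this pair?

In this pair the lower barrier in electronic energy above the separated molecules at ωB97M-V/def2-TZVP//B3LYP-D3(BJ)/def2-SVP in the gas phase goes with the longer O9-H9 distance at the transition state.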